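Five atoms make up the ring in which the bonds change at the saddle point, and you can pick them out of the reaction as drawn: `CC(=O)[CH:7]=[N+:8]=[N-:2].C/[CH:4]=[N:3]/C>>CC(=O)[C@@H:7]1[N:8]=[N:2][N:3](C)[C@H:4]1C`. As drawn, from left to right, this step is a 1,3-dipolar cycloaddition of a diazo compound to an imine.

Which atoms are they? Start with the diazo compound. Its carbon, C7, carries one hydrogen, an acetyl group and a double bond to N8. N8 bears a formal plus charge and holds a double bond to the terminal nitrogen, N2, which bears a formal minus charge. That gives you a chain of three atoms: C7, N8 and N2. Now the imine. Its carbon, C4, carries one hydrogen, a methyl group and a double bond to N3, and N3 carries a methyl group of its own. That gives you a pair of atoms: C4 and N3. Three atoms and two atoms make your five.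

How do the two molecules join? Two bonds form, and each links one molecule to the other. C7-C4 forms between the two carbons. N2-N3 forms between the terminal nitrogen of the diazo compound and the imine nitrogen. C7-N8 drops to a single bond, and C4-N3 drops to a single bond. N8-N2 is drawn as a double bond on both sides of the arrow. No bond breaks in the drawn structures.

What is new in the product? It has a ring closed by C7-C4 and N2-N3, and it has no formal charges. C7 now bears the acetyl group and one hydrogen, C4 bears its methyl group and one hydrogen, and both carbons are stereocentres as drawn.

B3LYP-D3(BJ)/def2-SVP, gas phase, for energies, geometries and harmonic frequencies alike; in this class two molecules meet at the saddle point, and both barriers count from the separated molecules. The energy that vibrations keep at absolute zero, the zero-point energy, differs between starting point and saddle point: that difference is added. 21.4 kcal/mol in electronic energy, 22.9 kcal/mol with zero-point energy: a correction of +1.5 kcal/mol. Four in five of 54 counted reactions of the class show a correction from +1.2 kcal/mol to +2.1 kcal/mol, median +1.7 kcal/mol. A margin of 0.5 kcal/mol around the electronic barrier plus 1.7 kcal/mol took in at least four in five of these reactions: keep it for a further reaction. This reaction's own sum, 23.1 kcal/mol, misses the computed 22.9 kcal/mol by 0.2 kcal/mol: inside the margin.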